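Here is the problem as it is set. We have the step `C#[C:1][C:8](=C)/[C:9](O)=[C:5](/C)N>>C#[C:1][C@@:9]1(O)[C:8](=C)[C@@:5]1(C)N`, a single molecule on each side. How high is the barrier, and what is the reaction energy? For the convention of the answer, the level is B3LYP-D3/TZVP in the gas phase and the energies are given in electronic energy, unless something else is named; a barrier is counted from the reactant as the data set optimised it on its own. The RGD1 data set reports no path followed from this saddle point at a DFT level; it assigned the saddle point to this reaction with a trained classifier; the energies, at B3LYP-D3/TZVP, are the set's own, and the bond orders and charges are ours, at B3LYP-D3(BJ)/def2-SVP on the set's geometries.

Let us read the drawing before anything else. In the reactant, C8 carries the terminal methylene group, the alkynyl group through C1, and C9. C9 carries the hydroxyl group and is double-bonded to C5, which bears the methyl group and the amino group. In the product we see a three-membered ring of C9, C8 and C5, with the methylene group on C8 as before, and the alkynyl group now on C9 beside the hydroxyl group. So the list of changes writes itself: C9-C1 forms, C5-C8 forms, C8-C1 breaks, and C9-C5 drops to a single bond. The four reacting atoms C1, C8, C9 and C5 make up a ring of four at the transition state.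

What would one say from the structures alone? A forecaster reasoned, mistakenly, that the amino lone pair pushes C5 toward C8; in an enamine that lone pair makes the far carbon, here C9, nucleophilic, not the carbon that bears the nitrogen. From its mistaken premise the forecaster reasoned that C9 would then become a centre short of electrons, supported by the hydroxyl oxygen, which should invite C1 to bridge from C8 over to C9. The forecaster pictured C1 sitting about symmetrically above the two carbons, so that its new bond to C9 should be long at the saddle point. The forecaster expected the ring bond from C5 to C8 to be well developed there though not closed. For the energy, the forecaster argued that building a small ring, giving up conjugation and forcing a migration should be costly, and it expected the amino and hydroxyl groups to ease the charge separation.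

Now we ask what the saddle point looks like. The calculation gives lengths of 1.48 Å for C9-C1 and 2.33 Å for C5-C8 and 1.76 Å for C8-C1 at the transition state. On the migrating carbon's new bond: the forecast of 2.10 Å for C9-C1 came out 0.62 Å too long. On the ring closure: the forecast of 2.05 Å for C5-C8 came out 0.28 Å too short.

Distances are one view, so we also want bond orders; by bond order is meant the Wiberg bond order in the IAO basis, by charge the IAO charge, at B3LYP-D3(BJ)/def2-SVP on the data set's geometries. For the migration the calculation gives a C9-C1 bond order of 0.92 at the transition state and a C8-C1 bond order of 0.55. For the closure it gives a C5-C8 bond order of 0.13, and the former double bond shows a C9-C5 bond order of 0.97. On how far each has come: C9-C1 has made 86% of its change in bond order, and C8-C1 has made 50% of its change in bond order. For the ring bond, C5-C8 has made 12% of its change in bond order. Put as one measure, the calculation gives a synchronicity of 0.62 at the transition state, and this is a central transition state.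

Where does the charge sit in this picture? On the two atoms that are to close the ring the calculation finds 0.28 e on C5 at the transition state and -0.23 e on C8.

That leaves the energies. For the climb the calculation gives a barrier in electronic energy at B3LYP-D3/TZVP in the gas phase (above the reactant as the data set optimised it on its own) that comes to 93.8 kcal/mol. On the barrier: the blind forecast of 45.0 kcal/mol for the barrier in electronic energy at B3LYP-D3/TZVP in the gas phase (above the reactant as the data set optimised it on its own) came out 48.8 kcal/mol too low. Between the two sides the calculation gives a reaction energy in electronic energy at B3LYP-D3/TZVP in the gas phase (between the molecules of the two sides, each as the data set optimised it on its own) that comes to 32.0 kcal/mol. For the way back it gives a reverse barrier in electronic energy at B3LYP-D3/TZVP in the gas phase (above the product as the data set optimised it on its own) that comes to 61.8 kcal/mol.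

In short: a barrier of 93.8 kcal/mol in electronic energy at B3LYP-D3/TZVP in the gas phase (above the reactant as the data set optimised it on its own); a reaction energy of 32.0 kcal/mol in electronic energy at B3LYP-D3/TZVP in the gas phase (between the molecules of the two sides, each as the data set optimised it on its own).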